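A: How high is the barrier in each of these three molecules?

B: Let us begin with the drawings and take the motion first. The step, each time, is the passage of two joined aromatic rings through a common plane.

A: Where do the geometries and numbers come from?

B: The source of both geometries and energies is OrbMol v2, a neural network potential.

A: Then show me the first one.

B: Compound P: `c1ccc(cc1)N[c:7]1n2cccnc2[n:5][c:1]1-[c:6]1[cH:2]cc(c[c:4]1[CH3:3])Br`. A benzene ring carrying bromine is joined through C6-C1 to an imidazole ring, and that imidazole ring is fused to a pyrimidine ring. The nitrogen on C7 carries a phenyl ring of its own.

A: Which atoms flank the moving bond?

B: Of the four atoms beside the axis of compound P, C7 bears a nitrogen substituent, N5 is bare, C4 bears a methyl group and C2 bears a hydrogen.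

A: And which atoms meet as the rings pass?

B: In the flat form of compound P C4 lines up with N5, and C2 with C7.

A: Now the second drawing.

B: Compound Q: `[c:11]1([c:10](co[n:14]1)NC(OCc1c(Cl)cccc1F)=O)-[c:9]1[c:13](C)ccc[c:8]1[CH3:12]`. Here a benzene ring is joined through C9-C11 to an isoxazole ring. The nitrogen on C10 belongs to a carbamate, whose benzyl group carries fluorine and chlorine on its ring. Next to the axis of compound Q, C8 bears a methyl group, C13 bears a methyl group, C10 bears a nitrogen substituent and N14 is bare. In the flat form of compound Q C8 lines up with N14, and C13 with C10.

A: And the third?

B: Compound R: `n1c([n:16][n:19]([c:17]1[N:20]1C2(OCC1=O)C=CC(C=C2)=O)-[c:18]1[c:15](C)ccc[cH:21]1)-c1cccc2c1cccc2`. A benzene ring is joined through N19-C18 to a triazole ring, and that triazole ring also carries a naphthyl group. N20 sits in an oxazolidinone ring, which shares its spiro carbon with a cyclohexadienone ring. Next to the axis of compound R, C15 bears a methyl group, C21 bears a hydrogen, C17 bears a nitrogen substituent and N16 is bare. Going through the plane brings C17 of compound R past C21 and N16 past C15. The group joined through C17-N20 of compound R turns as well.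

A: How do the barriers rank?

B: Take them one at a time. Gas-phase electronic energy is meant, measured from the starting minimum. The computation finds a barrier of 3.4 kcal/mol for compound P. A single starting conformer stands behind each barrier. At the top the angle between the two ring planes of compound P comes to 6°; it is about 45° at the outset and about 55° at the finish. On the edge where C4 of compound P faces N5, the closest contact at the top is H3···N5 at 2.54 Å. The step of compound P ends 1.4 kcal/mol above its start.

A: What about the molecule with the spiro ring?

B: It makes a climb of 10.3 kcal/mol to the saddle point for compound R. The angle between the two ring planes of compound R goes from about 60° at the outset to 1° at the top and to about 65° at the finish. On the edge where C17 of compound R faces C21, the closest contact at the top is N20···H21 at 2.21 Å. The end of compound R lies 1.0 kcal/mol above the start.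

A: And the carbamate?

B: The isoxazole carbamate gives an 18.7 kcal/mol barrier for compound Q. The twist about C9-C11 of compound Q goes from about 70° at the outset to 1° at the top and to about 70° at the finish. Where C8 of compound Q passes N14, the nearest approach is H12···N14 at 2.39 Å. The end of compound Q lies at 0.0 kcal/mol against the start, which counts as level.

A: What reference method stands behind these energies?

B: The potential aims to copy ωB97M-V/def2-TZVPD.

A: How many saddle points were located?

B: Each molecule has a single computed saddle point here, and more may exist.

A: Then put the three in order.

B: Ranked by rising barrier: compound P, compound R, compound Q.

A: Does the gap between them come from the axis alone?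

B: These are different molecules, so a gap in barrier need not come from the axis alone.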